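`Br[C:3]#[N+:4][O-:7].CC(=O)N[C:5](C)=[CH2:1]`

What does one group on C5 do to the step that closes this ring? Start with the acetamido member as drawn: `Br[C:3]#[N+:4][O-:7].CC(=O)N[C:5](C)=[CH2:1]>>CC(=O)N[C@@:5]1(C)[C:3](Br)=[N:4][O:7][CH2:1]1`. Read the labels with me. The molecule `[O-:7][N+:4]#[C:3]Br` brings a chain of three reacting atoms, C3, N4 and O7, with bromine on C3. The alkene `[CH2:1]=[C:5](C)NC(C)=O` brings C1, a methylene end, and C5, which carries a methyl group and the acetamido group, attached through its nitrogen.

Which bonds must form? Two: C3-C5 and O7-C1. C5-C1 drops to a single bond, and C3-N4, drawn triple in the reactant, is drawn double in the product. The five-membered ring of `CC(=O)N[C@:5]1(C)[CH2:1][O:7][N:4]=[C:3]1Br` then contains C5, C3, N4, O7 and C1.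

Now make the one change. In the trimethylsilyl member the alkene is `[CH2:1]=[C:5](C)[Si](C)(C)C`, and the product is `C[C@:5]1([Si](C)(C)C)[CH2:1][O:7][N:4]=[C:3]1Br`. The trimethylsilyl group, attached through silicon, replaces the acetamido group on C5, and the other reactant stays as it was. Notice where that puts the change: directly on a reacting atom, at one end of the new bond C3-C5. You now have three questions. How high is each barrier? How far has each new bond come at the transition state? And what charge sits on the two alkene carbons there?

Take the barrier to begin with. The level is ωB97M-V/def2-TZVP//B3LYP-D3(BJ)/def2-SVP in the gas phase, the energies are given in electronic energy and a barrier is counted from the complex of the two partners, unless something else is named. What does the change of group do? From the trimethylsilyl member to the acetamido member the barrier in electronic energy above the complex of the two partners at ωB97M-V/def2-TZVP//B3LYP-D3(BJ)/def2-SVP in the gas phase goes up by 7.5 kcal/mol, from 15.4 kcal/mol to 22.9 kcal/mol.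

Now step inside the two transition states, with the terms defined. By bond order is meant the Wiberg bond order in the IAO basis, by charge the IAO charge, at B3LYP-D3(BJ)/def2-SVP. The changed atom sends you to C3-C5, so ask how far that bond has come. The two members are about the same in the share of its change in bond order that C3-C5 has made, the charge on C3 and the charge on O7, all at the transition state. What about the other new bond, O7-C1, at the methylene end? O7-C1 has made 22% of its change in bond order at the transition state of the trimethylsilyl member, and O7-C1 has made 27% of its change in bond order at the transition state of the acetamido member. Where do the transition states sit on their paths? The transition state is early in both members.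

Next, go back to the carbon that carries the group. What charge does C5 hold? The charge on C5 at the transition state of the trimethylsilyl member, -0.25 e, is more negative than that at the transition state of the acetamido member, 0.12 e. And C1, its neighbour in the alkene? The charge on C1 at the transition state of the trimethylsilyl member, -0.24 e, is more positive than that at the transition state of the acetamido member, -0.28 e.

Where does each step end? Both products contain the ring you read off above, with the group still on C5. The reaction energy in electronic energy between the minima at the two ends of the path at ωB97M-V/def2-TZVP//B3LYP-D3(BJ)/def2-SVP in the gas phase for the acetamido member, -44.2 kcal/mol, is higher than that for the trimethylsilyl member, -53.5 kcal/mol.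

Finally, set the two barriers from the beginning beside one further pair. The trimethylsilyl member has a 12.2 kcal/mol barrier in electronic energy above the complex of the two partners at B3LYP-D3(BJ)/def2-SVP in the gas phase for the trimethylsilyl member. The acetamido member has a 19.5 kcal/mol barrier in electronic energy above the complex of the two partners at B3LYP-D3(BJ)/def2-SVP in the gas phase for the acetamido member.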